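The case opens with what a forecaster had to work from and what it lacked. It had the structures, the bonds that change, the level and the medium of the calculation; it had no energy, no length and no bond order from that calculation. The step as drawn is `COC[C:3](=[CH2:4])[CH2:9][O:5][C:2](SC)=[S:6]>>COC[C:3]([CH2:4][S:6][C:2](SC)=[O:5])=[CH2:9]`. As drawn, from left to right, this step is a concerted [3,3] rearrangement of an O-allylic thiono compound to the S-allylic thiolo compound.

Reading the labels, C3 carries the methoxymethyl group and is joined to both C4 and C9. In the reactant, C4 is the terminal methylene of the double bond, while C9 is the methylene that bears O5. O5 links C9 to C2, and C2 carries S6 as a doubly bound sulfur along with a methylthio group. In the product, S6 is bound to C4, O5 is doubly bound to C2, and the double bond lies between C3 and C9. S6-C4 forms and O5-C9 breaks. C2-O5 rises to a double bond and S6-C2 drops to a single bond, while C3-C4 drops to a single bond and C9-C3 rises to a double bond.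

Three questions follow from these structures: the height of the barrier, the lengths of the two changing bonds at the saddle point, and the position of that saddle point along the path. The forecaster argued that the methylthio group on C2 should make S6 a good nucleophile and should lower the barrier. The forecaster expected a boat arrangement to suffer eclipsing and to lie above a chair arrangement. The forecaster judged that the step should be strongly downhill because a carbon-oxygen double bond would replace a carbon-sulfur double bond. The forecaster concluded that the transition state should be early. The forecaster expected O5-C9 to be stretched at that point and S6-C4 to stay long. It reasoned that the large radius of sulfur and the early position would both keep S6-C4 long.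

In the calculation the reacting atoms form a ring of six atoms, and the shape at the saddle point is a boat. As for the energies, what follows is electronic energy at ωB97M-V/def2-TZVP on geometries from B3LYP-D3(BJ)/def2-SVP in the gas phase wherever nothing else is named, with each barrier counted from the minimum at the reactant end of the path. The climb comes out as a barrier of 31.9 kcal/mol in electronic energy above the minimum at the reactant end of the path at ωB97M-V/def2-TZVP//B3LYP-D3(BJ)/def2-SVP in the gas phase. The blind forecast of 32.0 kcal/mol for the barrier in electronic energy above the minimum at the reactant end of the path at ωB97M-V/def2-TZVP//B3LYP-D3(BJ)/def2-SVP in the gas phase lies 0.1 kcal/mol over the calculated value and counts as a hit. Over the whole step the calculation arrives at a -11.0 kcal/mol reaction energy in electronic energy between the minima at the two ends of the path at ωB97M-V/def2-TZVP//B3LYP-D3(BJ)/def2-SVP in the gas phase.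

Turning to the breaking bond, the calculation starts from O5-C9 at 1.45 Å at the reactant end of the path, and the saddle point shows O5-C9 at 1.92 Å at the transition state. The forecast of 2.00 Å for O5-C9 is 0.08 Å longer than the calculated value and counts as a hit. The carbon-sulfur bond of the product comes out as S6-C4 at 1.85 Å at the product end of the path. The forming bond is found with S6-C4 at 2.58 Å at the transition state, and the forecast of 2.55 Å for S6-C4 is 0.03 Å shorter than the calculated value and counts as a hit.

For the electronic side of the same structure, by bond order is meant the Wiberg bond order in the IAO basis, by charge the IAO charge, at B3LYP-D3(BJ)/def2-SVP. The two bonds that form and break stand with a bond order of 0.30 for S6-C4 at the transition state and a bond order of 0.41 for O5-C9. At C2 the optimised structure has a bond order of 1.45 for C2-O5 and a bond order of 1.37 for S6-C2. The three-carbon unit carries a bond order of 1.33 for C9-C3 and a bond order of 1.53 for C3-C4. O5 starts with -0.30 e on O5 at the reactant end of the path and then carries -0.38 e on O5 at the transition state. C4 starts with -0.27 e on C4 at the reactant end of the path and then carries -0.19 e on C4 at the transition state.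

How far has each bond come? S6-C4 has covered 31% of the way to its product bond order, and O5-C9 has covered 54% of the way to its product bond order. On average the two forming and breaking bonds stand at 43% of their change in bond order, with a synchronicity of 0.73 at the transition state. Along the path the bonds change in one stage, and at the transition state, O5-C9 is further along than S6-C4. The blind forecast that the transition state would be early does not hold: the saddle point is central.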